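`[CH:5]#[N+:4][O-:2].C[C:7](c1ncco1)=[O:3]>>C[C@:7]1(c2ncco2)[O:2][N:4]=[CH:5][O:3]1`

`FC(F)(F)[C:5]#[N+:4][O-:2].C[C:7](c1ncco1)=[O:3]>>C[C@:7]1(c2ncco2)[O:2][N:4]=[C:5](C(F)(F)F)[O:3]1`

As drawn, from left to right, either reaction is a 1,3-dipolar cycloaddition of a nitrile oxide to a carbonyl group.

The hydrogen member and the trifluoromethyl member share the same ketone. Its carbonyl carbon C7 carries a methyl group and an oxazole ring, attached at the ring carbon that stands between the ring oxygen and the ring nitrogen, and its carbonyl oxygen is O3. Both members also share the linkage of the nitrile oxide: C5 is joined to N4 by a triple bond and N4 to O2, with a positive formal charge on N4 and a negative one on O2.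

The bond changes are shared as well. Two bonds form, C5-O3 and O2-C7, and each joins one end of the nitrile oxide to one atom of the carbonyl group. O3-C7 drops to a single bond, and C5-N4 is drawn as a double bond in the product. The product carries formal charges on neither N4 nor O2.

The members differ in one group, the substituent on C5. In the hydrogen member C5 bears a hydrogen atom; in the trifluoromethyl member it bears a trifluoromethyl group, whose carbon is bonded directly to C5. The group thus sits on a reacting atom, the one that receives O3.

Each product is a five-membered ring of O2, N4, C5, O3 and C7. In it C7 holds two ring oxygens besides its methyl group and oxazole ring.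

The numbers compared are electronic energies in the gas phase; both members' barriers are counted from the separated molecules; no structure is optimised anew for either level: the geometries are those of B3LYP-D3(BJ)/def2-SVP; at 1.0 kcal/mol or less a gap counts as too close to call.

At B3LYP-D3(BJ)/def2-SVP one finds a barrier of 12.6 kcal/mol for the hydrogen member and of 10.9 kcal/mol for the trifluoromethyl member: the two lie 1.7 kcal/mol apart, and the trifluoromethyl member has the lower barrier.

For the hydrogen member the barrier at B3LYP-D3(BJ)/def2-TZVP is 15.1 kcal/mol, for the trifluoromethyl member it is 14.1 kcal/mol: 1.0 kcal/mol apart, and so too close to call.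

With the change of level the hydrogen member's barrier moves by +2.5 kcal/mol and the trifluoromethyl member's by +3.2 kcal/mol; the gap between the two, counted as the trifluoromethyl member's barrier less the hydrogen member's, changes from -1.7 kcal/mol to -1.0 kcal/mol, by 0.7 kcal/mol.

Taking the counted pairs of the class together, 38 pairs of 39 reactions, a single barrier moves by a median of 2.5 kcal/mol, the gap of a pair by a median of 0.3 kcal/mol, signs left aside; eight of ten gaps keep within 0.7 kcal/mol; among the 33 pairs with a called gap at B3LYP-D3(BJ)/def2-SVP the order is the same at B3LYP-D3(BJ)/def2-TZVP for 29, the other way round for none and too close to call for 4; this pair is among those counted.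

If a further pair of this class is in question, the estimate of the gap at B3LYP-D3(BJ)/def2-TZVP is the gap at B3LYP-D3(BJ)/def2-SVP, to within 0.7 kcal/mol in eight cases of ten; a barrier by itself moves by 2.5 kcal/mol in the median, at least twice as far as a gap (0.3 kcal/mol); none of these numbers says how accurate either level is.

The gap of this pair moves by 0.7 kcal/mol, which lies within the 0.7 kcal/mol of eight in ten; the trifluoromethyl member has the lower barrier at B3LYP-D3(BJ)/def2-SVP; at B3LYP-D3(BJ)/def2-TZVP the two are too close to call.

How often such an estimate holds was counted on some computed cases of the class; for further cases it may hold less often.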